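Look at the single change before anything else. In `N[C:8](=O)[C:3](=O)[NH:9]O` the nitrogen N9 carries a hydroxy group; in `N[C:8](=O)[C:3]([NH2:9])=O` the same position carries a hydrogen. Nothing else in the two reactants differs. Where does that position sit? On N9 itself, an atom of the reacting set, the one that gives up H9.

Now read the step off the drawing, here for the hydroxy member: `N[C:8](=O)[C:3](=O)[NH:9]O>>N[CH:8]=O.O=[C:3]=[N:9]O`. The bond N9-H9 breaks, the bond C3-C8 breaks, and the bond C8-H9 forms. The reacting atoms H9, N9, C3 and C8 make a ring of four atoms at the transition state in both members. The products are a formamide and a fragment that keeps C3 and N9, with the varied group on N9.

What do you want to know? How high is each barrier? What does the group on N9 do to the charges around the ring? Which of the changing bonds has come further at each saddle point? For the energies you need a convention: the level is B3LYP-D3/TZVP in the gas phase and the energies are given in electronic energy, unless something else is named; a barrier is counted from the reactant as the data set optimised it on its own. The energies are the RGD1 data set's own, at B3LYP-D3/TZVP; the set assigned each saddle point to its reaction with a trained classifier and reports no path followed from any of them at a DFT level; bond orders and charges are ours, at B3LYP-D3(BJ)/def2-SVP on the data set's geometries.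

On the two barriers, the computed result is that going from the hydrogen member to the hydroxy member lowers the barrier in electronic energy at B3LYP-D3/TZVP in the gas phase (above the reactant as the data set optimised it on its own) by 6.9 kcal/mol, from 90.1 kcal/mol to 83.2 kcal/mol.

Next, the two saddle points, and one note on terms: by bond order is meant the Wiberg bond order in the IAO basis, by charge the IAO charge, at B3LYP-D3(BJ)/def2-SVP on the data set's geometries. The group stands on N9. The atom to ask about is N9 itself, and there the charge on N9 at the transition state of the hydroxy member, -0.22 e, is more positive than that at the transition state of the hydrogen member, -0.52 e. Its neighbour in the ring is C3, where the charge on C3 at the transition state of the hydrogen member, 0.49 e, is more positive than that at the transition state of the hydroxy member, 0.46 e. Opposite, at the carbon that receives the hydrogen, the charge on C8 at the transition state of the hydroxy member, 0.23 e, is more positive than that at the transition state of the hydrogen member, 0.19 e.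

How far have the bonds come? In the hydroxy member, at the transition state of the hydroxy member, N9-H9 is less advanced than C3-C8, and C3-C8 is further along than C8-H9 at the transition state of the hydroxy member. For the other member you can say that at the transition state of the hydrogen member, C8-H9 is less advanced than C3-C8. On where each saddle point lies, the transition state is central in both members. On the overall measures, the two members are about the same in the mean share of their change in bond order that the three forming and breaking bonds have made and the synchronicity, all at the transition state.

And the product side? The calculation finds that the reaction energy in electronic energy at B3LYP-D3/TZVP in the gas phase (between the molecules of the two sides, each as the data set optimised it on its own) for the hydroxy member, 31.3 kcal/mol, is higher than that for the hydrogen member, 20.8 kcal/mol.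

One atom of the ring remains, the hydrogen H9 that sits between N9 and C8. Which charge on H9 goes with which barrier?

In this pair the lower barrier in electronic energy at B3LYP-D3/TZVP in the gas phase goes with the less positive charge on H9 at the transition state.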